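`N#CC[N:7]=[N+:6]=[N-:1].COC(OC)[CH:2]=[CH2:9]>>COC(OC)[C@H:2]1[N:7](CC#N)[N:6]=[N:1][CH2:9]1`

`N#CC[N:7]=[N+:6]=[N-:1].CC(C)(C)[CH:2]=[CH2:9]>>CC(C)(C)[C@H:2]1[N:7](CC#N)[N:6]=[N:1][CH2:9]1`

Read from left to right, both reactions drawn here are of one class: each is a 1,3-dipolar cycloaddition of an azide to an alkene.

Both reactions start from the same azide, azidoacetonitrile: a methylene carrying a cyano group on one side and the chain of three nitrogens N7, N6 and N1 on the other, with N7 bonded to the methylene and N1 at the free end. Each alkene has a terminal methylene, C9, double-bonded to C2, a carbon that bears one hydrogen and one substituent. In both reactions two bonds form, N7-C2 and N1-C9. No bond breaks as drawn: C2-C9 drops to a single bond, and N7-N6 drops to a single bond. The one group that is changed is the substituent on C2, an atom that gains a bond to N7. In the dimethoxymethyl member it is a carbon with one hydrogen and two methoxy groups; in the tert-butyl member it is a carbon with three methyl groups. Each product is a triazoline, a five-membered ring of N7, N6, N1, C9 and C2 with a double bond between N6 and N1. N7 keeps the cyanomethyl group, and C2 keeps the changed group.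

A gap is called only where it is larger than 1.0 kcal/mol; a barrier means, for both members, the height above the separated molecules; one set of geometries, from the gas phase, serves both media; the barriers are told in electronic energy, all of them at B3LYP-D3(BJ)/def2-SVP.

In the gas phase the calculation gives 6.1 kcal/mol for the dimethoxymethyl member and 11.1 kcal/mol for the tert-butyl member: the two lie 5.0 kcal/mol apart, and the dimethoxymethyl member has the lower barrier.

For the dimethoxymethyl member the barrier in a conductor-like polarizable continuum model of acetonitrile is 9.2 kcal/mol, for the tert-butyl member it is 12.3 kcal/mol; the dimethoxymethyl member's is the lower by 3.1 kcal/mol.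

Going from the gas phase to the conductor-like model of acetonitrile, the barrier of the dimethoxymethyl member moves by +3.1 kcal/mol, that of the tert-butyl member by +1.2 kcal/mol: the gap (the tert-butyl member's barrier less the dimethoxymethyl member's) goes from +5.0 kcal/mol to +3.1 kcal/mol and so moves by 1.9 kcal/mol.

Among 490 counted pairs that 505 reactions of the class form, the sizes of the moves have these medians: 1.4 kcal/mol for a barrier, 0.5 kcal/mol for a gap; for eight of ten gaps the move is 1.1 kcal/mol or less; among the 278 pairs with a called gap in the gas phase the order is the same in the conductor-like model of acetonitrile for 228, the other way round for none and too close to call for 50; the count holds this pair too.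

For a further pair of this class, carry the gap over from the gas phase to the conductor-like model of acetonitrile unchanged and allow 1.1 kcal/mol, which covers eight cases of ten; a single barrier is another matter: its median move, 1.4 kcal/mol, is at least twice the gap's, 0.5 kcal/mol; these numbers leave aside how near the continuum model comes to the truth.

The gap of this pair moves by 1.9 kcal/mol, which lies beyond the 1.1 kcal/mol of eight in ten; the order of the two holds, with the dimethoxymethyl member the lower in the gas phase as in the conductor-like model of acetonitrile.

How often such an estimate holds was counted on some computed cases of the class; for further cases it may hold less often.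

With the geometries unchanged, a better level, ωB97M-V/def2-TZVP, gives gas-phase barriers of 13.6 kcal/mol for the dimethoxymethyl member and 17.9 kcal/mol for the tert-butyl member.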